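`[N-:8]=[N+:3]=[O:2].COC(=O)[C:7]1=[CH:1]C(=O)C=CC1=O`

Which bonds have to be made and broken, O2-C1 and N8-C7 among them, in `[N-:8]=[N+:3]=[O:2].COC(=O)[C:7]1=[CH:1]C(=O)C=CC1=O>>COC(=O)[C@@:7]12C(=O)C=CC(=O)[C@@H:1]1[O:2][N:3]=[N:8]2`?

As drawn, from left to right, this step is a 1,3-dipolar cycloaddition of nitrous oxide to an alkene.

What are the two molecules on the left? Nitrous oxide is a chain of three atoms, N8, N3 and O2, with N3 in the middle. It is drawn with double bonds on both sides of N3, a positive formal charge on N3 and a negative formal charge on N8. Its partner is a quinone: a six-membered carbon ring with two ring ketone groups and two carbon-carbon double bonds, one of which is C1-C7.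

What stands on the right? There is one molecule, neutral at every atom as drawn. It has two rings that share C1-C7. The new ring has five members: C1, O2, N3, N8 and C7. Its nitrogen atoms are joined by a double bond.

Which bonds are new, and which are gone? Two bonds form: O2-C1 and N8-C7. The oxygen end of the chain is now on C1, and the nitrogen end is on C7. No bond breaks outright. C1-C7 drops to a single bond, and O2-N3 drops to a single bond.

What sits at the two ring-fusion carbons? C7 bears the methyl ester group and a ring ketone carbon, beside C1 and N8. C1 bears a hydrogen and the other ring ketone carbon, beside C7 and O2. Both are drawn as stereocentres.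

Reaction energies are differences between the separate, relaxed molecules of the two sides; the comparison is of electronic energies in the gas phase; the two levels differ in how the energy is computed, not in the structures: the geometries are those of B3LYP-D3(BJ)/def2-SVP.

At B3LYP-D3(BJ)/def2-SVP this step's reaction energy is 5.4 kcal/mol; at B3LYP-D3(BJ)/def2-TZVP it is 9.2 kcal/mol, a shift of +3.8 kcal/mol.

For this class (152 counted steps), the median shift is +4.0 kcal/mol and eight of ten fall between +3.4 kcal/mol and +4.7 kcal/mol; this step is among those counted and lies inside that span.

As to a further step of the class, the class's rule gives that step's reaction energy at B3LYP-D3(BJ)/def2-TZVP as the one at B3LYP-D3(BJ)/def2-SVP plus 4.0 kcal/mol, with a margin of 0.7 kcal/mol, that span's farthest reach from its median; that margin is on the change of level alone.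

On this step: 5.4 kcal/mol plus 4.0 kcal/mol gives 9.4 kcal/mol, against 9.2 kcal/mol at B3LYP-D3(BJ)/def2-TZVP, a gap of 0.2 kcal/mol, inside the margin. With the geometries unchanged, a better level, ωB97M-V/def2-TZVP, gives this step a reaction energy of -0.5 kcal/mol.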